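`C[Si](C)(C)[N:3]=[N+:4]=[N-:8].O=[N+]([O-])[CH:6]=[CH2:5]`

Notes to self on the azide plus nitroalkene cycloaddition. The reacting atoms form a ring of five: N3, N4, N8, C6 and C5. Three of them come from the azide `C[Si](C)(C)[N:3]=[N+:4]=[N-:8]`, where N3 carries the trimethylsilyl group, N4 is the central nitrogen with the formal positive charge, and N8 is the terminal nitrogen with the formal negative charge. The other two come from the nitroalkene `O=[N+]([O-])[CH:6]=[CH2:5]`, where C6 carries the nitro group and C5 is the methylene end. The product is `C[Si](C)(C)[N:3]1[N:4]=[N:8][C@H:6]([N+](=O)[O-])[CH2:5]1`, a five-membered ring with three nitrogens in a row.

Reading the drawn structures: two bonds form. N3-C5 is a new bond that joins the silylated nitrogen to the methylene carbon. N8-C6 is a new bond that joins the terminal nitrogen to the carbon with the nitro group. C5-C6 drops to a single bond. N3-N4 drops to a single bond as well. The silyl group and the nitro group keep their places on N3 and C6.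

Questions to carry along the path. Is there an intermediate, or does everything happen in one go? Where on the path does the transition state lie? How high is the barrier? How far has each of the two new bonds come at a given point?

Conventions, said once so I need not look them up again: energies are given in electronic energy at B3LYP-D3(BJ)/def2-SVP in the gas phase, unless something else is named, and a barrier is counted from the complex of the two partners. Also, the bond orders are of Wiberg's kind, in the IAO basis.

On the question of an intermediate, the path runs in one stage.

Now walk along it from the reactant end. What to look at there is the two nitrogen-carbon distances across the gap between the partners, and the energy that goes with them: at 3% of the stretch of the path in which the bonds change the electronic energy at B3LYP-D3(BJ)/def2-SVP in the gas phase is 7.4 kcal/mol above the complex of the two partners, with N3-C5 at 2.47 Å (bond order 0.08), N8-C6 at 2.68 Å (0.04).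

Next thing to find is the top of the profile. In the calculation, the transition state lies at 48% of the stretch of the path in which the bonds change. As a verdict on its character, judged by how far the bond changes have come, the transition state is early. The height of that point comes out as a barrier of 19.8 kcal/mol in electronic energy above the complex of the two partners at B3LYP-D3(BJ)/def2-SVP in the gas phase. A single-point energy on the same geometry has a barrier of 22.2 kcal/mol in electronic energy above the complex of the two partners at ωB97M-V/def2-TZVP//B3LYP-D3(BJ)/def2-SVP in the gas phase.

How do the two new bonds stand relative to their own total change? For the bond at the methylene end, N3-C5 reaches half of its change at 50% of the stretch of the path in which the bonds change. For the bond at the carbon with the nitro group, N8-C6 reaches half of its change at 62% of that stretch.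

Finally, the product side of the top. The things to check there are again the two nitrogen-carbon contacts, now with their bond orders, and where the energy stands: at 76% of the stretch of the path in which the bonds change the electronic energy at B3LYP-D3(BJ)/def2-SVP in the gas phase is 7.7 kcal/mol above the complex of the two partners, with N3-C5 at 1.64 Å (bond order 0.84), N8-C6 at 1.94 Å (0.67).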